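Two groups sit on reacting atoms in this step, a trifluoromethyl group and a nitro group: `FC(F)(F)[C:4]([CH:6]=[CH2:2])=[CH2:8].O=[N+]([O-])[CH:5]=[CH2:7]>>O=[N+]([O-])[C@@H:5]1[CH2:8][C:4](C(F)(F)F)=[CH:6][CH2:2][CH2:7]1`. The step drawn here, read from left to right, is a Diels-Alder reaction.

The diene is a chain of four carbons, running C2, C6, C4, C8. C2-C6 and C4-C8 are its double bonds, and C6-C4 is the single bond between them. C2 and C8 are its two methylene ends. C6 bears one hydrogen. C4 bears no hydrogen and carries the trifluoromethyl group, which places that group on an inner carbon of the chain, directly beside the end C8 and two bonds away from the end C2.

The other molecule is nitroethene, with two carbons joined by the double bond C7-C5. C7 is a methylene end. C5 bears one hydrogen and the nitro group, whose nitrogen has a formal positive charge and whose one singly bonded oxygen has a formal negative charge. The nitro group itself takes part in none of the bond changes.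

Two bonds form, each from an end of the diene to a carbon of nitroethene. C2-C7 forms between two methylene ends. C8-C5 forms between the methylene end beside the trifluoromethyl carbon and the carbon that bears the nitro group. C6-C4 rises to a double bond, while C2-C6, C4-C8 and C7-C5 each drop to a single bond. The transition state is the endo one, and there the reacting atoms form a ring of six atoms.

The product is a six-membered carbon ring with one double bond. C4 now carries the trifluoromethyl group on that double bond, and C5 is a ring stereocentre bearing the nitro group, drawn as a single enantiomer.

Gas phase, electronic energies, barriers from the separated molecules; the geometries come from B3LYP-D3(BJ)/def2-SVP. Between B3LYP-D3(BJ)/def2-SVP and B3LYP-D3(BJ)/def2-TZVP this step's barrier moves by +4.5 kcal/mol: from 7.8 kcal/mol to 12.3 kcal/mol. The 3,831 steps of its class computed alike show +4.1 kcal/mol in the median for that change, eight of ten between +3.3 kcal/mol and +5.1 kcal/mol: this step lies inside that span. What to allow for on a next step of this class computed alike: 1.0 kcal/mol around the barrier at B3LYP-D3(BJ)/def2-SVP with the class's median added, as in eight of ten or more of these steps. For this step too the sum came within the allowance: 11.9 kcal/mol, 0.4 kcal/mol from its barrier at B3LYP-D3(BJ)/def2-TZVP.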